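Let us take this case from the drawing, before any number comes in. The starting molecule is `NC[C@H](N)C=O`, and with its labels it reads `[O:1]=[CH:3][C@@H:7]([NH2:8])[CH2:2][NH2:6]`. Read it with me. C3 is an aldehyde carbon: it has a double bond to O1, one hydrogen, and a single bond to C7. C7 is the stereocentre, and it carries the amino nitrogen N8 and the methylene carbon C2. C2 in turn carries the other amino nitrogen, N6. What you have is an open chain with two amino groups and one carbonyl group, and there is no ring anywhere in it.

Our convention, and no finding, settles which of several like atoms carries a label into the next step; apart from that an atom keeps its label through the whole chain. From the first structure to the last, by the labels: N6-C3, C3-N8 and O1-C7 are there at the end and were not at the start; C7-C3, C2-N6 and N8-C7 were there at the start and are not at the end.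

What is open, then? Which of these changes belongs to which step? What molecules stand between the two ends? And how high is each barrier?

Take the first step. In step 1 N6-C3 forms and C7-C3 and C2-N6 break. That is one bond formed and two broken. What does that give you? Look at the carbonyl carbon. In the products C3 has a bond to N6 and none to C7. In the products N6 has no bond to C2. Nothing then ties the carbonyl part to the rest, and one molecule has become two: `C=CN` and `NC=O`. With labels they are `[NH2:8][CH:7]=[CH2:2]` and `[O:1]=[CH:3][NH2:6]`. In the one you find N8, C7 and C2, an amino group on a vinyl unit. C7-C2 rises to a double bond. In the other you find O1, C3 and N6, a carbonyl group with an amino group directly on its carbon.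

How high is the saddle point between these two sides? What is given here are electronic energies, without zero-point or thermal corrections, at B3LYP-D3/TZVP in the gas phase, and a barrier counts from the side before its step, each molecule optimised on its own. From the RGD1 data set come the energies, at B3LYP-D3/TZVP; from us the bond orders and charges, at B3LYP-D3(BJ)/def2-SVP on its geometries; the set tied each saddle point to its reaction by a trained classifier and reports no path followed from any of them at a DFT level. For this step the computed result is a barrier of 58.0 kcal/mol for step 1, and beside it stands a reaction energy of -2.8 kcal/mol for step 1.

Now look at the picture at that saddle point. The reacting atoms C3, C7, C2 and N6 form a ring of four atoms. How far apart are they? The optimised structure has lengths of 1.56 Å for N6-C3 and 1.85 Å for C7-C3 and 1.99 Å for C2-N6 at the saddle point of step 1. For bond orders you need a convention, and it is this one: the charges are IAO charges and the bond orders are of Wiberg's kind, in the IAO basis, at B3LYP-D3(BJ)/def2-SVP on the data set's geometries. By that measure the three bonds that form or break come with a bond order of 0.83 for N6-C3 at the saddle point of step 1, a bond order of 0.54 for C7-C3 and a bond order of 0.45 for C2-N6. The remaining edge of the ring comes with a bond order of 1.25 for C7-C2.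

Now the second step. Its reactant side is the pair you have just drawn, `[NH2:6][CH:3]=[O:1]` and `[CH2:2]=[CH:7][NH2:8]`. In step 2 C3-N8 and O1-C7 form and N8-C7 breaks. This time two bonds form and one breaks. What molecule does that give? In the product N8 is bonded to C3, which also carries N6. In the product C7 has a bond to O1 and none to N8. C3-O1 drops to a single bond. Two molecules have become one, `C=COC(N)N`, with labels `[O:1]([CH:3]([NH2:6])[NH2:8])[CH:7]=[CH2:2]`. Read it off the drawing. C3 has four single bonds, to O1, to N6, to N8 and to a hydrogen. O1 is an ether oxygen between C3 and the vinyl carbon C7. The carbon-carbon double bond of the vinyl unit is drawn on both sides of this step.

How high is this barrier? Between these two sides the calculation finds a barrier of 66.8 kcal/mol for step 2, with a reaction energy of 9.8 kcal/mol for step 2. For the reverse reaction there is a reverse barrier of 57.0 kcal/mol for step 2.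

The reacting atoms at this saddle point, C3, N8, C7 and O1, form a ring of four atoms. Its geometry shows lengths of 1.52 Å for C3-N8 and 1.73 Å for O1-C7 and 1.71 Å for N8-C7 at the saddle point of step 2. What do the bond orders say of the bonds that form and break? You get a bond order of 0.87 for C3-N8, a bond order of 0.56 for O1-C7 and a bond order of 0.64 for N8-C7. The carbonyl edge of the ring comes with a bond order of 1.07 for C3-O1.

Both steps are told, and you can lay them end to end.

No number here says that a molecule would take this road. Each step stands in the data set as an entry of its own, and we have laid them end to end: one entry's product side is the next entry's reactant side, and its energies in the two entries agree within 0.05 kcal/mol.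

With that said, you have the saddle point of step 1 lying 58.0 kcal/mol above the starting molecule and the products of step 1 lying 2.8 kcal/mol below the starting molecule. Stand at the two molecules in the middle: from the products of step 1 the way back is lower than the way on: 60.9 kcal/mol back over step 1's saddle point, 66.8 kcal/mol on over step 2's. On the top of the chain: the saddle point of step 2, 64.0 kcal/mol above the starting molecule, is the highest point of this chain. On the two steps set side by side: judged by electronic energy, step 2 is the slowest step of this chain: its barrier, 66.8 kcal/mol, is the largest, and it is also the largest rise to any later saddle point. On the last side: this chain ends 7.0 kcal/mol above the starting molecule. And the bookkeeping for the second step: step 2's barrier, 66.8 kcal/mol, is counted from the products of step 1, which lie 2.8 kcal/mol below the starting molecule: so the saddle point of step 2 lies 64.0 kcal/mol above the starting molecule.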